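We start with what the forecaster could see: the two structures, the bonds that change, the level and the medium, and not one number of the calculation. On the board we write `COC(=O)C[N+:3](=[CH2:8])[O-:9].NC(=O)[CH:6]=[CH2:2]>>COC(=O)C[N:3]1[CH2:8][C@@H:6](C(N)=O)[CH2:2][O:9]1`.

As drawn, from left to right, this step is a 1,3-dipolar cycloaddition of a nitrone to an alkene.

Partner A is `[CH2:8]=[N+:3]([O-:9])CC(=O)OC`, which bears N3, C8 and O9, and partner B is `[CH2:2]=[CH:6]C(N)=O`, which bears C2 and C6. Let us read the drawing slowly. N3 carries a methylene with the ester group, and C6 bears the carbamoyl group. Two bonds form, C8-C6 and O9-C2, and the product ring has five atoms: N3, C8, C6, C2 and O9. C8-N3 drops to a single bond, and C6-C2 drops to a single bond.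

From here we follow the forecaster's reasoning. The forecaster thought that the carbonyl on C6 would pull electron density from the alkene, though less strongly than an ester or a nitrile would. The forecaster reasoned that this pull would lower the barrier somewhat. The forecaster reasoned that the polarizable nitrone carbon would attack the carbon bearing the acceptor, which probably has the polarity backwards, as the nitrone's nucleophilic end is the oxygen and the alkene's electrophilic carbon is the terminal one. It expected the carbon-carbon bond to be more advanced than the oxygen-carbon bond. The oxygen-carbon bond should trail, the forecaster argued, since its product bond would be longer and weaker, but that premise is mistaken: an oxygen-carbon single bond is shorter than a carbon-carbon one. The forecaster concluded that the transition state would be early, with both bonds still well over their final lengths.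

Now we turn to the calculation, and to the saddle point, which has a single imaginary frequency of 408i cm-1. The path runs in one stage. The optimised structure has a C8-C6 distance of 2.22 Å at the transition state. The forecast of 2.22 Å for C8-C6 was exactly right, which counts as a hit. On the oxygen side stands an O9-C2 distance of 2.04 Å. The forecast of 2.40 Å for O9-C2 was 0.36 Å too long. The path ends at a C8-C6 distance of 1.53 Å at the product end of the path and an O9-C2 distance of 1.42 Å.

How far have the bonds come at the saddle point? We need one convention on the board for that: charges are IAO charges and bond orders are Wiberg bond orders in the IAO basis, at B3LYP-D3(BJ)/def2-SVP. The new bonds stand at C8-C6 with a bond order of 0.37 at the transition state and O9-C2 with a bond order of 0.39. Around them we find C8-N3 with a bond order of 1.38, C6-C2 with a bond order of 1.48 and N3-O9 with a bond order of 1.19. C8-C6 has covered 38% of the way to its product bond order, and O9-C2 has covered 40% of the way to its product bond order. O9-C2 and C8-C6 are about equally far along at the transition state, and the calculation assigns a synchronicity of 0.96 at the transition state. Where on the path does this put the saddle point? The blind forecast that the transition state would be early holds: the transition state is early.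

Now for the energies. Unless the sentence names something else, read every energy as enthalpy at PBE0-D3(BJ)/def2-TZVP on geometries from B3LYP-D3(BJ)/def2-SVP in the gas phase and every barrier as measured from the separated molecules. The transition state computed for this step is the exo one. We begin with the cost of reshaping the partners: the electronic distortion energy of partner A at B3LYP-D3(BJ)/def2-SVP in the gas phase, 15.3 kcal/mol, is larger than that of partner B, 8.8 kcal/mol. Against that cost stands an electronic interaction energy of -21.0 kcal/mol between the two distorted partners at the transition state at B3LYP-D3(BJ)/def2-SVP in the gas phase. Next come the frontier orbitals, where the gap from the HOMO of partner A to the LUMO of partner B at B3LYP-D3(BJ)/def2-SVP, 4.9 eV, is smaller than the gap from the HOMO of partner B to the LUMO of partner A at B3LYP-D3(BJ)/def2-SVP, 6.2 eV. The whole step comes with a reaction energy of -33.8 kcal/mol between the separate, relaxed molecules of the two sides, in enthalpy at PBE0-D3(BJ)/def2-TZVP//B3LYP-D3(BJ)/def2-SVP in the gas phase.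

That leaves the climb itself. The calculation first offers a barrier of 3.2 kcal/mol above the separated molecules, in electronic energy at B3LYP-D3(BJ)/def2-SVP in the gas phase. The second figure on the board is a barrier of 7.4 kcal/mol above the separated molecules, in enthalpy at PBE0-D3(BJ)/def2-TZVP//B3LYP-D3(BJ)/def2-SVP in the gas phase. The blind forecast of 14.5 kcal/mol for the barrier in enthalpy above the separated molecules at PBE0-D3(BJ)/def2-TZVP//B3LYP-D3(BJ)/def2-SVP in the gas phase was 7.1 kcal/mol too high.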